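Take `C=[C:6](C)[N:8](N)[C:9](=O)[O:2]C>>C=[C:6](C)[O:2]C.N[N:8]=[C:9]=O`: you have to make C6-O2, and you have to break N8-C6 and C9-O2. The steps of its class are taken from two public data sets and computed anew: those in which the same pattern of bonds between the same elements forms, breaks and changes in order. What is the starting molecule? Begin at N8, which carries three groups and no hydrogen: an amino group, C6 and C9. What sits on C6? A methylene end through a double bond and a methyl group, and its remaining bond runs to N8. And on C9? A carbonyl oxygen and O2, and O2 in turn carries a methyl group. So you are looking at a methyl carbamate with an amino group and an alkenyl group on its nitrogen. The four atoms to watch are C6, N8, C9 and O2. No bond to hydrogen changes in this step, and the amino group, the methylene end and the two methyl groups stay as drawn. How many molecules come out? Two. One is `C=[C:6](C)[O:2]C`, an enol ether, in which the new bond C6-O2 puts the methoxy group on C6. The other is `N[N:8]=[C:9]=O`, an isocyanate, in which N8-C9 rises to a double bond, and N8 still bears its amino group while C9 still bears its carbonyl oxygen. What shape do the reacting atoms take on the way? At the saddle point C6, N8, C9 and O2 form a ring of four atoms. Gas phase, electronic energies, barriers from the minimum at the reactant end of the path; the geometries come from B3LYP-D3(BJ)/def2-SVP. 79.5 kcal/mol at B3LYP/def2-SVP, 78.5 kcal/mol at B3LYP-D3(BJ)/def2-SVP: this step's barrier moves by -1.0 kcal/mol between the two. Its class, 143 steps computed alike, has a median of -0.3 kcal/mol for that change, with eight of ten from -1.0 kcal/mol to +0.3 kcal/mol: this step lies at the lower edge of that span. The class's median move, -0.3 kcal/mol, is small: what counts on a next step of this class computed alike is the allowance: the barrier at B3LYP/def2-SVP with the median added came within 0.7 kcal/mol of the barrier at B3LYP-D3(BJ)/def2-SVP in eight of ten or more of these steps. On this step itself 79.5 kcal/mol with the median added gives 79.2 kcal/mol, 0.7 kcal/mol from the 78.5 kcal/mol at B3LYP-D3(BJ)/def2-SVP: within that allowance; with nothing added the two barriers lie 1.0 kcal/mol apart; this step is itself among the 143 steps counted.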